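A forecaster of this step had the drawn structures, the list of changing bonds and the question to answer, and it had no number from the calculation. The reaction as drawn is `Brc1ccc(-c2cccc([C:4]3=[CH:10][C:5](=[O:1])[C:3](=[O:9])[O:6]3)c2)cc1>>Brc1ccc(-c2cccc([C:4]([CH:10]=[C:5]=[O:1])=[O:6])c2)cc1.[C-:3]#[O+:9]`. As drawn, from left to right, this step is a loss of carbon monoxide from a furan-2,3-dione to an alpha-oxoketene. The reactant holds a five-membered ring. Going round that ring, O6 is joined to C3, C3 to C5, C5 to C10, C10 to C4, and C4 back to O6. C3 and C5 each carry a carbonyl oxygen, O9 and O1 respectively, while C10 bears a hydrogen and C4 bears the biaryl group. Two bonds break, O6-C3 and C3-C5, and C3 departs with O9 as carbon monoxide. In the open-chain product, O6-C4 rises to a double bond, C10-C4 drops to a single bond, and C5-C10 rises to a double bond.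

The forecaster reasoned that the two breaking bonds would stretch unequally. It reasoned that the lone pairs on O6 would assist the cleavage of O6-C3 as they began to form a carbonyl with C4. The aryl group on C4 was thought to stabilise that emerging ketone. C3-C5 should break as C10 pushed electron density into C5 to build the ketene. The forecaster judged the ketene fragment to be the less favourable part to develop. It concluded that O6-C3 would be stretched further than C3-C5 at the transition state. The forecaster expected both bonds to be clearly beyond their equilibrium lengths and the triple bond of carbon monoxide to be incomplete, and it concluded that the transition state would be central. For the barrier, the forecaster reasoned that aryl conjugation in the product ketone and the alpha-oxoketene itself would lower it slightly.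

The ring bond to oxygen is the place to begin. The optimised structures have O6-C3 at 1.39 Å at the reactant end of the path and O6-C3 at 2.07 Å at the transition state. The forecast of 2.02 Å for O6-C3 was 0.05 Å too short, which counts as a hit. The carbon-carbon bond comes next. Here the calculation has C3-C5 at 1.56 Å at the reactant end of the path and C3-C5 at 2.08 Å at the transition state. The forecast of 1.78 Å for C3-C5 was 0.30 Å too short.

Lengths describe only the geometry of the saddle point, and the electrons need a measure of their own. For this purpose, by bond order is meant the Wiberg bond order in the IAO basis, by charge the IAO charge, at B3LYP-D3(BJ)/def2-SVP. The path links C3 with a charge of 0.47 e at the reactant end of the path to C3 with a charge of 0.27 e at the transition state. On the ring oxygen, it links O6 with a charge of -0.32 e at the reactant end of the path to O6 with a charge of -0.42 e at the transition state. Turning to the bonds, the bond order of C3-C5 at the transition state, 0.36, is larger than that of O6-C3, 0.25. Around the remaining skeleton, the saddle point carries a bond order of 1.55 for O6-C4 at the transition state, a bond order of 1.45 for C5-C10 and a bond order of 1.20 for C10-C4. The departing fragment has a bond order of 2.39 for C3-O9. O6-C3 has covered 76% of the way to its product bond order, and C3-C5 has covered 59% of the way to its product bond order. On average the two breaking bonds stand at 67% of their change in bond order. That leaves the position of the saddle point along the path. The blind forecast that the transition state would be central does not hold: the transition state is late.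

The last question concerns the energy. Here, what follows is electronic energy at ωB97M-V/def2-TZVP on geometries from B3LYP-D3(BJ)/def2-SVP in the gas phase wherever nothing else is named, with each barrier counted from the minimum at the reactant end of the path. The step as a whole comes with a reaction energy in electronic energy between the minima at the two ends of the path at ωB97M-V/def2-TZVP//B3LYP-D3(BJ)/def2-SVP in the gas phase that comes to 12.3 kcal/mol. The climb to the saddle point is a barrier in electronic energy above the minimum at the reactant end of the path at ωB97M-V/def2-TZVP//B3LYP-D3(BJ)/def2-SVP in the gas phase that comes to 28.1 kcal/mol. The blind forecast of 30.0 kcal/mol for the barrier in electronic energy above the minimum at the reactant end of the path at ωB97M-V/def2-TZVP//B3LYP-D3(BJ)/def2-SVP in the gas phase was 1.9 kcal/mol too high, which counts as a hit.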